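Here is the problem as it is set. We are given the step `[H]/N=[C:3]1/[NH:8][C:7]1(C=C)[CH2:1]C>>[H]/N=[C:3](\[C:7](C=C)=[N:8]/[H])[CH2:1]C`, one molecule on each side. How high is the barrier, and where between reactant and product does the saddle point stand? Unless something else is named, an energy here is an electronic energy at B3LYP-D3/TZVP in the gas phase, and a barrier is counted from the reactant as the data set optimised it on its own. The RGD1 data set gives the energies, at B3LYP-D3/TZVP; ours, on the set's geometries, are the bond orders and charges, at B3LYP-D3(BJ)/def2-SVP; the set assigned the saddle point to this reaction with a trained classifier, and it reports no path followed from it at a DFT level.

We read the structures. The reactant `[H]/N=[C:3]1/[NH:8][C:7]1(C=C)[CH2:1]C` holds a ring of three atoms, C3, C7 and N8. C3 carries an imine nitrogen outside the ring, and C7 carries a vinyl group and the ethyl group whose methylene carbon is C1. The product `[H]/[N:8]=[C:7](C=C)\[C:3]([CH2:1]C)=N/[H]` is an open chain in which C3 and C7 remain bonded and each bears an imine nitrogen. Setting the two drawings side by side, we find that C3-N8 breaks, C1-C7 breaks and C1-C3 forms, while C7-N8 rises to a double bond. So the ethyl group sits on C7 in the reactant and on C3 in the product, and the reacting atoms C1, C3, C7 and N8 make a ring of four atoms at the transition state.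

What would one say with the drawings alone? The forecaster reasoned that stretching the ring bond to nitrogen would leave C3 short of electrons, with the lone pair of its outer imine nitrogen expected to steady it. It reasoned that the ethyl carbon would shift to such a carbon, and that the lone pair growing on N8 would push it. The forecaster pictured C3-N8 as well on its way to broken and C1 as bridging C7 and C3, with the new contact expected to be still long. For the barrier, the forecaster argued that an alkyl shift to carbon should demand much reorganisation even with help from the opening ring, and that a plain primary alkyl group should have no special gift for the bridging position. It expected a climb that is high but within reach.

Now the geometry at the saddle point. The calculation gives lengths of 2.24 Å for C1-C3 and 1.89 Å for C1-C7 and 2.42 Å for C3-N8 at the transition state. On the new carbon-carbon contact: the forecast of 2.10 Å for C1-C3 came out 0.14 Å too short, which counts as a hit. On the ring bond to nitrogen: the forecast of 2.05 Å for C3-N8 came out 0.37 Å too short.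

How far has each bond changed? A word on definitions: charges are IAO charges and bond orders are Wiberg bond orders in the IAO basis, at B3LYP-D3(BJ)/def2-SVP on the data set's geometries. On the two breaking bonds: C3-N8 has made 79% of its change in bond order at the transition state, and C1-C7 has made 51% of its change in bond order. On the forming bond: C1-C3 has made 28% of its change in bond order. The bond that becomes the second imine appears as C7-N8 with a bond order of 1.40. For the charges the calculation gives 0.21 e on C3 and -0.62 e on N8. On the whole set: the three forming and breaking bonds have made 53% of their change in bond order on average, and the saddle point is central.

Next the energies. For the two sides the calculation gives a reaction energy of -22.3 kcal/mol in electronic energy at B3LYP-D3/TZVP in the gas phase (between the molecules of the two sides, each as the data set optimised it on its own). For the climb it gives a barrier of 59.9 kcal/mol in electronic energy at B3LYP-D3/TZVP in the gas phase (above the reactant as the data set optimised it on its own). On this height: the blind forecast of 36.0 kcal/mol for the barrier in electronic energy at B3LYP-D3/TZVP in the gas phase (above the reactant as the data set optimised it on its own) came out 23.9 kcal/mol too low. For the way back the calculation gives an 82.2 kcal/mol reverse barrier in electronic energy at B3LYP-D3/TZVP in the gas phase (above the product as the data set optimised it on its own).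

In short: a barrier of 59.9 kcal/mol in electronic energy at B3LYP-D3/TZVP in the gas phase (above the reactant as the data set optimised it on its own); a central transition state.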